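`[Pd+:2]<-1<-2(<-[CH:5](=[CH2:4]1)C(=O)OC)(<-[P:1](CCC[P:3]2(C)C)(C)C)[c:6]1c(cccc1)-c1c(nc2nc(ncc2c1)C)N`

On both sides of the step, Pd2 keeps P1 and P3, which are joined by a propane chain, and each phosphorus keeps its two methyl groups. The methyl ester on C5 and the aryl ring with its fused pyridine and pyrimidine rings also stay intact. The step reads `[Pd+:2]<-1<-2(<-[CH:5](=[CH2:4]1)C(=O)OC)(<-[P:1](CCC[P:3]2(C)C)(C)C)[c:6]1c(cccc1)-c1c(nc2nc(ncc2c1)C)N>>[Pd+:2]<-12<-3(<-[c:6]4([CH2:4][C@H:5]2C(OC)=O)[cH]3cccc4-c2c(N)nc3nc(C)ncc3c2)<-[P:1](CCC[P:3]1(C)C)(C)C`. What happens here is an insertion of an alkene into a bond between cationic palladium and an aryl carbon. An arrow in the drawing shows a ligand atom that lends electrons to the metal, and arrows from neighbouring carbons stand for one side-on hold. The neural network potential OrbMol v2 produced energies and coordinates. The ligands on Pd2 at the start include bis(dimethylphosphino)propane. The complex is a cation with one charge, taken without a counterion.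

The start also holds the aryl ring through C6 and the alkene through C4 and C5. C4 carries two hydrogens, and C5 carries one hydrogen and the ester. The benzene ring bears the fused pair on the carbon next to C6. The pyridine ring carries an amino group, and the pyrimidine ring carries a methyl group between its nitrogens. As drawn, C6-C4 forms, Pd2-C4 breaks, C5-C4 drops from a double to a single bond, Pd2-C5 goes from an arrow to a single bond and Pd2-C6 loosens. In the end structure, C4 stands between C6 and C5, and C5 is a stereocentre with a defined configuration.

Which carbon stands across the metal from which phosphorus, and how does the alkene lie at the start? At the start C6 stands across Pd2 from P3, at the end C5 from P1, and no rearranged form was examined. At the start the alkene already lies in the plane of the other ligands, and the cost of turning it from an upright form is not counted. How does the ring that moved stay on the metal at the end? At the end the ring that moved is held side-on by Pd2, through C6 and a neighbouring carbon, drawn as two arrows.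

How far apart do C6 and C4 stand along the path? At the saddle point C6-C4 comes to 2.06 Å; it is 2.75 Å in the first minimum and 1.52 Å in the second minimum. C5-C4 measures 1.42 Å at the transition state, against 1.35 Å in the first minimum and 1.52 Å in the second minimum. How far does Pd2 stand from the carbons involved? Pd2-C6 runs from 2.06 Å in the first minimum to 2.15 Å at the saddle. At the saddle point Pd2-C4 measures 2.29 Å; it is 2.43 Å in the first minimum and 2.75 Å in the second minimum. At the saddle point Pd2-C5 is 2.14 Å, in the second minimum 2.08 Å. How do the two phosphorus atoms respond? In the first minimum Pd2-P3 is 2.37 Å, at the transition state 2.30 Å, in the second minimum 2.24 Å. In the first minimum Pd2-P1 is 2.26 Å, at the saddle point 2.32 Å, in the second minimum 2.38 Å.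

OrbMol v2 aims to copy ωB97M-V/def2-TZVPD; a small network trained at this level on like steps corrected the electronic energies. How much energy does the path require, and where does it finish? Gas-phase electronic energy is meant, measured from the first minimum. The path crosses a saddle point 6.4 kcal/mol above the start. The barrier comes from one initial conformer. The step ends 17.4 kcal/mol below its start. This is one step of the cycle, from a complex taken as formed.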